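Which groups stand on the reacting atoms in `Fc1ccc([N:5]=[N+:9]=[N-:1])cc1.C[C:7]1=[C:6](C)C(=O)OC1=O>>C[C@:7]12C(=O)OC(=O)[C@@:6]1(C)[N:1]=[N:9][N:5]2c1ccc(F)cc1`? N5 of the azide carries a para-fluorophenyl ring, N9 is the middle nitrogen of the chain, and N1 is its bare end. C6 and C7 share a double bond. Each of them carries a methyl group and a carbonyl carbon of the five-membered anhydride ring.

As drawn, from left to right, this step is a 1,3-dipolar cycloaddition of an azide to an alkene.

Which bonds change as drawn? N5-C7 and N1-C6 form, and these two new bonds close a ring of five atoms: N1, N9, N5, C7 and C6. C7-C6 drops to a single bond, and N5-N9 drops to a single bond.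

What would one anticipate from the structures alone? One would expect the two carbonyl groups to lower the empty orbital of the alkene and speed the step. The forecaster reasoned that the two methyl groups would obstruct the approach of the azide and force two quaternary carbons to form. It judged the para-fluorophenyl group roughly neutral. The forecaster reasoned that an aryl azide would be a sluggish dipole, since it would have to bend appreciably on the way up. The forecaster thought that trading two pi bonds for two sigma bonds should release energy. It expected the lost conjugation between the carbonyls and the former double bond to cost some of that gain, and the two adjacent quaternary carbons should trim it further.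

How high is the climb? Throughout, energies are given in electronic energy at ωB97M-V/def2-TZVP//B3LYP-D3(BJ)/def2-SVP in the gas phase and a barrier is counted from the separated molecules, unless something else is named. The calculation gives a barrier of 18.9 kcal/mol at ωB97M-V/def2-TZVP//B3LYP-D3(BJ)/def2-SVP in the gas phase, in electronic energy, above the separated molecules. The blind forecast of 23.0 kcal/mol for the barrier in electronic energy above the separated molecules at ωB97M-V/def2-TZVP//B3LYP-D3(BJ)/def2-SVP in the gas phase proved 4.1 kcal/mol too high.

What does the kind of energy do to that number? Next along the ladder comes a barrier of 19.8 kcal/mol at ωB97M-V/def2-TZVP//B3LYP-D3(BJ)/def2-SVP in the gas phase, in electronic energy with zero-point energy, above the separated molecules. Then comes a barrier of 19.3 kcal/mol at ωB97M-V/def2-TZVP//B3LYP-D3(BJ)/def2-SVP in the gas phase, in enthalpy, above the separated molecules. The next rung reaches a barrier of 33.4 kcal/mol at ωB97M-V/def2-TZVP//B3LYP-D3(BJ)/def2-SVP in the gas phase, in free energy (harmonic, 1 atm), above the separated molecules. Another treatment of the vibrations brings a barrier of 34.2 kcal/mol at ωB97M-V/def2-TZVP//B3LYP-D3(BJ)/def2-SVP in the gas phase, in free energy (low modes after Grimme, 1 atm), above the separated molecules.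

The standard state of a free energy names the concentration at which each dissolved species is taken to stand. With that state reset, the harmonic count stands at a barrier of 31.6 kcal/mol at ωB97M-V/def2-TZVP//B3LYP-D3(BJ)/def2-SVP in the gas phase, in free energy (harmonic, 1 M), above the separated molecules. The low-mode count at that state stands at a barrier of 32.3 kcal/mol at ωB97M-V/def2-TZVP//B3LYP-D3(BJ)/def2-SVP in the gas phase, in free energy (low modes after Grimme, 1 M), above the separated molecules.

From where else can the climb be counted? The two partners also form a complex, and that minimum offers a second zero. Counted from there, the climb comes out as a barrier of 26.2 kcal/mol at ωB97M-V/def2-TZVP//B3LYP-D3(BJ)/def2-SVP in the gas phase, in electronic energy, above the complex of the two partners. Beside it stands a barrier of 28.2 kcal/mol at ωB97M-V/def2-TZVP//B3LYP-D3(BJ)/def2-SVP in the gas phase, in free energy (low modes after Grimme, 1 M), above the complex of the two partners.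

Where does the step lead? The path has a reaction energy of -13.2 kcal/mol at ωB97M-V/def2-TZVP//B3LYP-D3(BJ)/def2-SVP in the gas phase, in electronic energy, between the minima at the two ends of the path. The path also has a reaction energy of -7.8 kcal/mol at B3LYP-D3(BJ)/def2-SVP in the gas phase, in electronic energy, between the minima at the two ends of the path. The step has a reaction energy of -20.5 kcal/mol at ωB97M-V/def2-TZVP//B3LYP-D3(BJ)/def2-SVP in the gas phase, in electronic energy, between the separate, relaxed molecules of the two sides. The blind forecast of -22.0 kcal/mol for the reaction energy in electronic energy between the separate, relaxed molecules of the two sides at ωB97M-V/def2-TZVP//B3LYP-D3(BJ)/def2-SVP in the gas phase proved 1.5 kcal/mol too low, which counts as a hit.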